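In the step `O=[C:7]1C[CH:1]([NH2:9])[NH:2]1>>[H]/[N:2]=[CH:1]/C[C:7](=O)[NH2:9]`, which bonds change between the labelled atoms, and how far is the barrier of this step corrected?

The bonds change in a ring of four reacting atoms at the saddle point: C1, N2, C7 and N9. This step is classed by the bonds that change in it: a carbon-nitrogen bond forms, two carbon-nitrogen bonds break and a carbon-nitrogen single bond becomes a double bond; the other members are steps that start from one molecule, taken from a public data set and computed anew, that share this pattern. The sorting looks at the changing bonds and at which of them share an atom, at nothing beyond in the molecule; the members hold up to 10 non-hydrogen atoms.

The reactant is a four-membered lactam. Its ring runs from the carbonyl carbon C7 through a methylene carbon to C1, and on through N2 back to C7. C7 bears the carbonyl oxygen, and N2 bears one hydrogen. C1 bears one hydrogen and, outside the ring, the amino nitrogen N9 with its two hydrogens. C7-N9 forms, joining the amino nitrogen to the carbonyl carbon. C7-N2 breaks, opening the lactam ring between its nitrogen and its carbonyl carbon. N9-C1 breaks, and the amino group is lost from C1. C1-N2 rises to a double bond. The product is an open chain: C7 now bears N9 as a primary amide beside its carbonyl oxygen, and C1 and N2 make up an imine, each with one hydrogen.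

Measured from the minimum at the reactant end of the path, the two barriers share one level, B3LYP-D3(BJ)/def2-SVP in the gas phase, which also gave geometries and harmonic frequencies; in this class one molecule passes through the saddle point. Zero-point energy is what a molecule's vibrations keep at absolute zero; a barrier takes in its change from starting point to saddle point. With zero-point energy the barrier of this step reads 65.5 kcal/mol, in electronic energy 67.3 kcal/mol: they differ by the correction, -1.8 kcal/mol. In the 156 steps counted for this class the median correction is -2.5 kcal/mol, four in five from -3.6 kcal/mol to -1.6 kcal/mol; this step's correction lies inside that range. For a further step of the class: its electronic barrier less 2.5 kcal/mol, margin 1.1 kcal/mol: enough in at least four of five counted steps. 67.3 kcal/mol less 2.5 kcal/mol leaves 64.8 kcal/mol; computed: 65.5 kcal/mol; the gap, 0.7 kcal/mol, lies inside the margin.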